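`FC(F)(F)[C:7]#[N+:2][O-:6].C[C:5]1=[CH:1]CCCC1=O`

Two new bonds have to be made: C7-C5 forms and O6-C1 forms, while C7-N2 drops from a triple to a double bond and C5-C1 drops to a single bond. The molecule that supplies C7, N2 and O6 is `FC(F)(F)[C:7]#[N+:2][O-:6]`. In it, C7 is triply bonded to N2, which carries a formal positive charge, and O6, bonded to N2, carries a formal negative charge. C7 also bears a trifluoromethyl group, and the molecule contains no hydrogen. The partner `C[C:5]1=[CH:1]CCCC1=O` supplies C5 and C1, the two ends of its carbon-carbon double bond. Its ring has six members: C5, C1, three methylene carbons in a row and a carbonyl carbon. C5 bears a methyl group and is bonded directly to the carbonyl carbon. C1 bears one hydrogen and is bonded to a methylene carbon. The carbonyl group has no labelled atom and stands outside the list of changing bonds. At the transition state the reacting atoms form a ring of five atoms, in the sequence C7, N2, O6, C1, C5. The product is `C[C@:5]12C(=O)CCC[C@H:1]1[O:6][N:2]=[C:7]2C(F)(F)F`, a fused bicyclic ketone. A five-membered ring containing oxygen and nitrogen shares C5 and C1 with the original six-membered ring. O6 remains bonded to N2 in this ring. The trifluoromethyl group stays on C7, which is now doubly bonded to N2 and singly bonded to C5. The methyl group stays on C5, whose four neighbours are now all carbons: the methyl carbon, the carbonyl carbon, C1 and C7. C1 keeps its hydrogen and its methylene neighbour and now also carries O6. The ketone stays in the six-membered ring, beside C5.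

A card of this reaction's class is counted over 51 reactions that we have computed ourselves, each with a path that joins its two ends; each is, as drawn, a 1,3-dipolar cycloaddition of a nitrile oxide to an alkene; all of them pair a nitrile oxide with a cyclic enone, and vary in the group on the nitrile oxide's carbon and in the group on the double-bond carbon beside the carbonyl carbon of the cyclohexenone. The level is ωB97M-V/def2-TZVP//B3LYP-D3(BJ)/def2-SVP in the gas phase, the energies are electronic, and a barrier counts from the separated molecules. From 8.6 kcal/mol to 14.5 kcal/mol run the middle eight tenths of the card's barriers; the median of all is 12.2 kcal/mol. Tried on its own members, each left out in turn, the median of the others misses the calculated barrier by 2.0 kcal/mol on the mean; 57% of these estimates lie within two kcal/mol. This reaction's own estimate, made without it, is 12.2 kcal/mol. The barrier from the calculation itself is 11.3 kcal/mol. Against the card's middle eight tenths this barrier lies inside the span. At 0.9 kcal/mol too high, the estimate's miss is smaller than the card's mean error of 2.0 kcal/mol. At the saddle point, for C7-C5 the card's middle eight tenths run from 2.12 Å to 2.28 Å, the card's estimate is 2.21 Å, the calculated length 2.25 Å; for O6-C1 the card's middle eight tenths run from 2.20 Å to 2.56 Å, the card's estimate is 2.31 Å, the calculated length 2.33 Å. By how far its bonds have changed, this is an early transition state.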